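Good morning, everyone. Let us start with the ring of atoms in which the bonds change, and you can read its members off the reaction as drawn: `COC(=O)[C:4](C)=[N+:7]=[N-:5].C[C:6](C)=[S:8]>>COC(=O)[C@@:4]1(C)[N:7]=[N:5][C:6](C)(C)[S:8]1`. The step drawn here, read from left to right, is a 1,3-dipolar cycloaddition of a diazo compound to a thiocarbonyl group.

What stands on the left? The diazo compound `COC(=O)[C:4](C)=[N+:7]=[N-:5]` has its carbon, C4, drawn with a double bond to N7. C4 carries a methyl group and a methyl ester group, so the carbonyl carbon of the ester sits right next to a reacting atom. N7 bears a formal positive charge, and the terminal nitrogen, N5, bears a formal negative charge. The other molecule, the thioketone `C[C:6](C)=[S:8]`, has C6 drawn with a double bond to S8, and C6 carries two methyl groups. This molecule has no formal charges.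

Which atoms meet? Follow the labels across the arrow: C4 meets S8, and N5 meets C6. At the saddle point the reacting atoms form a ring of five atoms: C4, N7, N5, C6 and S8. Two bonds form. C4-S8 is one new bond, and N5-C6 is the other. What happens to the double bonds? C4-N7 drops to a single bond, and S8-C6 drops to a single bond. The link between N7 and N5 is drawn double on both sides of the arrow. No atom is lost: every atom on the left stands on the right.

And what do you have on the right? You have `COC(=O)[C@@:4]1(C)[N:7]=[N:5][C:6](C)(C)[S:8]1`, with a five-membered ring. Walk around it: C4, S8, C6, N5, N7, and back to C4. The sulfur stands between the two carbons, and the two nitrogens stand side by side across from it. No ring atom carries a hydrogen, and the drawn product has no formal charges. C4 keeps its methyl group and its ester group, and its four neighbours all differ, so it is drawn as a stereocentre. C6 keeps its two methyl groups.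

Energies are electronic, at B3LYP-D3(BJ)/def2-SVP in the gas phase, counted from the complex of the two partners; how far a bond has come means the share made of its change in Wiberg bond order between the path's two ends. The barrier comes to 10.9 kcal/mol, the reaction energy to -16.6 kcal/mol. At the saddle point C4-S8 measures 2.48 Å (bond order 0.31) and N5-C6 measures 2.13 Å (bond order 0.35). There the two forming bonds have come 34% of their way on the mean; in its class, 49 steps computed alike, the median is 31% and eight of ten lie between 27% and 37%: this step lies inside that span. Of these steps the half with a reaction energy of -23.1 kcal/mol or under has its saddle points at a median of 28%, the other half at 36%: in this class the bonds have come less far at the saddle points of the more downhill steps; this step is of the less downhill half. Three classes computed alike, in the order of their median reaction energies, each with that median and with the median of how far the bonds have come at its saddle points: 177 steps of the kind an epoxidation of an alkene by a peracid (the Prilezhaev reaction): -53.6 kcal/mol, 27%; this step's own class, 49 steps: -23.1 kcal/mol, 31%; 307 steps of the kind a loss of carbon monoxide from a furan-2,3-dione to an alpha-oxoketene: +19.0 kcal/mol, 68%. On a next step of this step's class allow for 6 points to either side of the class's median: eight of ten or more of its steps lie within that; less far the more downhill that next step is. With the geometries unchanged, a better level, ωB97M-V/def2-TZVP, gives this step a reaction energy of -25.0 kcal/mol. At ωB97M-V/def2-TZVP the median reaction energy for this step's class would be about -31 kcal/mol in place of -23.1 kcal/mol.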